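`CO[C@@H:5]1[C:4](=O)[CH:3]=[C:7]1O[Si](C)(C)C>>CO/[CH:5]=[C:7](/O[Si](C)(C)C)[CH:3]=[C:4]=O`

`CO[C@@H:5]1[C:4](=O)[CH:3]=[C:7]1C1CC1>>CO/[CH:5]=[C:7](/C1CC1)[CH:3]=[C:4]=O`

Taken from left to right as drawn, the one reaction is an electrocyclic ring opening of a cyclobutenone to a vinylketene and so is the other.

Both reactions have the same core on the left-hand side: a four-membered ring bearing a ketone and a methoxy group. Its ring atoms are C5, C4, C3 and C7: C4 is the ketone carbon, C5 carries the methoxy group and a hydrogen, and C3 and C7 share the ring double bond. In the trimethylsiloxy member C7 also carries a trimethylsiloxy group, bonded through its oxygen; in the cyclopropyl member C7 carries a cyclopropyl group, bonded through a ring carbon. That substituent is the one group changed between the members. The right-hand side of each reaction is an open chain, with the ketene at C4 at one end and the methoxy group on C5 at the other. The bond changes are the same for both members. C4-C5 breaks, and with it the ring is gone. C3-C7 drops to a single bond. C4-C3 rises to a double bond, and C7-C5 rises to a double bond. On each side of both reactions the changed group sits directly on C7, an atom whose bonds to C3 and C5 change; C7 is bonded to C5, one end of the broken bond.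

Only the kind of energy changes; level and medium stay B3LYP-D3(BJ)/def2-SVP and the gas phase; one definition serves both members: right-hand side less left-hand side, taken between the reactant and the product, each at its lowest located minimum; reaction energies are ranked with their signs, the more negative being the lower, and not ranked at 1.0 kcal/mol or less apart; neither kind of energy has structures of its own: structures and harmonic frequencies are those of B3LYP-D3(BJ)/def2-SVP; each free energy is that of ideal gases at 1 atm and 298.15 K.

Taken in electronic energy, the reaction energy is 3.7 kcal/mol in the trimethylsiloxy member's case and -4.7 kcal/mol in the cyclopropyl member's; the two differ by 8.4 kcal/mol, with the cyclopropyl member the lower.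

The trimethylsiloxy member's reaction energy in free energy amounts to 0.6 kcal/mol, the cyclopropyl member's to -6.4 kcal/mol: a difference of 7.0 kcal/mol, and the cyclopropyl member lies lower.

Run the cyclopropyl member's reaction forwards and the trimethylsiloxy member's backwards, on paper: the energy of that exchange is the cyclopropyl member's reaction energy less the trimethylsiloxy member's.

As the kind of energy changes, the trimethylsiloxy member's reaction energy shifts by -3.1 kcal/mol, the cyclopropyl member's by -1.7 kcal/mol; with its sign, the difference is -8.4 kcal/mol before and -7.0 kcal/mol after the change, 1.4 kcal/mol apart.

In this class, where 275 pairs of 256 reactions are counted, 0.5 kcal/mol is the median size of a difference's change, 2.0 kcal/mol that of a reaction energy's shift; in eight pairs out of ten the change is 1.0 kcal/mol or less; of 198 pairs with a lower member in electronic energy, that member is still the lower in free energy in 188, the other one in none, and the call is too close in 10; that count includes this pair.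

If a further pair from the class is to be judged, take the difference as it stands in electronic energy and use that value in free energy: eight pairs out of ten stay within 1.0 kcal/mol; the ranking is kept in 188 of 198 ranked pairs; the 0.5 kcal/mol of a difference compares with 2.0 kcal/mol for a reaction energy on its own: at least double; the 1.0 kcal/mol reflects how the differences scatter, not how accurate the harmonic treatment is.

This pair: a change of 1.4 kcal/mol in the difference, outside the 1.0 kcal/mol that covers eight pairs in ten; in electronic energy as in free energy, the lower reaction energy belongs to the cyclopropyl member.

How often such an estimate holds was counted on some computed cases of the class; for further cases it may hold less often.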